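How high is the barrier of this step in two kinds of calculation, and what do I allow for on a next step of its class?

Start from the drawing: `FC(F)(F)[C:1]#[N+:5][S-:3].CC[C:8](C1CC1)=[O:4]>>CC[C@@:8]1(C2CC2)[C:1](C(F)(F)F)=[N:5][S:3][O:4]1`. In `FC(F)(F)[C:1]#[N+:5][S-:3]` the trifluoromethyl group sits on C1, and C1 is joined to N5 by a triple bond. N5 bears the formal positive charge and carries S3, the terminal atom, which bears the formal negative charge. In `CC[C:8](C1CC1)=[O:4]` the carbonyl carbon C8 carries an ethyl group and a cyclopropyl group, and its double bond runs to O4. As drawn, from left to right, this step is a 1,3-dipolar cycloaddition of a nitrile sulfide to a carbonyl group. This way round is one of two ways in which these two partners could add; calculation alone does not settle which way such partners take in an experiment.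

Two bonds form here: C1-C8 joins the nitrile carbon to the carbonyl carbon, and S3-O4 joins the sulfur end to the carbonyl oxygen. C1-N5 drops to a double bond, and C8-O4 drops to a single bond. The product `CC[C@:8]1(C2CC2)[O:4][S:3][N:5]=[C:1]1C(F)(F)F` holds a new five-membered ring of C8, C1, N5, S3 and O4, and both formal charges are gone. C8 is now a stereocentre bearing O4, C1, the ethyl group and the cyclopropyl group, and C1 bears the trifluoromethyl group beside its double bond to N5.

Gas phase, electronic energies, barriers from the separated molecules; the geometries come from B3LYP-D3(BJ)/def2-SVP. From B3LYP-D3(BJ)/def2-SVP to ωB97M-V/def2-TZVP this step's barrier goes from 13.7 kcal/mol to 16.9 kcal/mol: by +3.2 kcal/mol. Its class, 52 steps computed alike, has a median of +3.0 kcal/mol for that change, with eight of ten from +2.0 kcal/mol to +4.0 kcal/mol: this step lies inside that span. Take the barrier at B3LYP-D3(BJ)/def2-SVP of a next step computed alike and add the median of its class; the barrier at ωB97M-V/def2-TZVP should lie within 1.0 kcal/mol of that: eight of ten or more of the steps counted came within the allowance. This step's own barriers, 13.7 kcal/mol at B3LYP-D3(BJ)/def2-SVP and 16.9 kcal/mol at ωB97M-V/def2-TZVP, differ by 3.2 kcal/mol; with the median added the sum reads 16.7 kcal/mol and misses by 0.2 kcal/mol: within the allowance. This step does not belong to the 52 steps counted.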